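Let us put the reactant on the board and read it before anything else: `CO[C:2](=O)[C:4]#[N:8]`. C2 is the carbonyl carbon of an ester. It carries a methoxy oxygen, a doubly bonded oxygen, and the cyano group, which is attached through its carbon, C4. N8 sits at the outer end of that group, triply bonded to C4 and to nothing else. Now the product beside it: `CO[C:2](=O)[N+:8]#[C-:4]`. The methoxy group and the carbonyl oxygen stand on C2 as they did. What is different is the end by which the two-atom unit hangs on C2: it is now bound through N8, which is drawn with a positive formal charge, and C4 is the terminal atom with a negative formal charge.

So the bookkeeping is short. C2-C4 breaks. C2-N8 forms. C4 and N8 stay joined throughout, and with C2 they make up the ring of three atoms that the reacting centres trace at the transition state.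

What do we want to know as we walk along? How high does the energy stand at each place we stop? Where along the stretch of bond change does the transition state lie? At which places do C2-C4 and C2-N8 each reach the midpoint of their change? And does the path show any pause on the way?

Two conventions go on the side of the board. For the energies, barriers are counted from the minimum at the reactant end of the path; unless something else is named they are given in electronic energy, in the gas phase, at B3LYP-D3(BJ)/def2-SVP. For the bonding, bond orders are Wiberg bond orders in the IAO basis and charges are IAO charges.

We begin at the reactant end and look at the two distances from C2, one to each atom of the cyano group. The calculation gives that at 4% of the stretch of the path in which the bonds change the electronic energy at B3LYP-D3(BJ)/def2-SVP in the gas phase is 27.8 kcal/mol above the minimum at the reactant end of the path, with C2-N8 at 2.22 Å (bond order 0.05), C2-C4 at 1.54 Å (0.87).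

Next we ask about the top. According to the calculation, the transition state comes at 45% of the stretch of the path in which the bonds change, and judged by how far the bond changes have come, the transition state is central. For the individual bonds we have two markers. C2-C4 reaches half of its change at 39% of the stretch of the path in which the bonds change. C2-N8 reaches half of its change at 56% of that stretch. As for any pause, the calculation finds that the path runs in one stage.

We now walk past the top toward the product side and look at the same two distances from C2 again, this time with an eye on which atom of the unit is held by C2. There the calculation gives that at 76% of the stretch of the path in which the bonds change the electronic energy at B3LYP-D3(BJ)/def2-SVP in the gas phase is 35.1 kcal/mol above the minimum at the reactant end of the path, with C2-N8 at 1.57 Å (bond order 0.74), C2-C4 at 2.11 Å (0.12).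

That leaves the height of the climb itself. For the path we have just followed, the calculation gives a barrier of 47.9 kcal/mol in electronic energy above the minimum at the reactant end of the path at B3LYP-D3(BJ)/def2-SVP in the gas phase. With the energy taken again on the same geometries, the calculation gives a barrier of 43.1 kcal/mol in electronic energy above the minimum at the reactant end of the path at ωB97M-V/def2-TZVP//B3LYP-D3(BJ)/def2-SVP in the gas phase.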